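`C[SiH:4](C)[CH2:9]/[CH:6]=[CH:2]/c1ccc(Br)cc1>>C[SiH:4](C)[C@@H:2](c1ccc(Br)cc1)[CH:6]=[CH2:9]`

`CC(C)(C)/[CH:2]=[CH:6]/[CH2:9][SiH:4](C)C>>CC(C)(C)[C@H:2]([SiH:4](C)C)[CH:6]=[CH2:9]`

Read from left to right, both reactions drawn here are of one class: each is a 1,3-silyl shift of an allylsilane.

In both reactions a dimethylsilyl group, with two methyl groups and one hydrogen on Si4, stands on the methylene carbon C9 of an allyl unit, and C9 is joined to C6, which carries a trans double bond to C2. The labels are the same in both members. In each, Si4-C9 breaks and Si4-C2 forms, so the silicon passes from one end of the three-carbon chain to the other; C6-C2 drops to a single bond and C9-C6 rises to a double bond. The two molecules differ in one group, the substituent on C2. In the 4-bromophenyl member, C2 carries a benzene ring with a bromine atom opposite the point of attachment; in the tert-butyl member, C2 carries a quaternary carbon with three methyl groups. This group sits directly on an atom that gains a bond to silicon, and its own bonds stay as drawn. Each product is a branched allylsilane: C2 bears Si4, one hydrogen, the group and a vinyl unit made of C6 and C9, with C9 as a terminal methylene, and C2 is a stereocentre of defined configuration as drawn.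

The level and the medium stay the same throughout: B3LYP-D3(BJ)/def2-SVP, in the gas phase; the geometries come from B3LYP-D3(BJ)/def2-SVP for both kinds of energy, the harmonic frequencies from the same level; the two barriers have one kind of zero: the reactant at its lowest located minimum; which barrier is the lower is said only for gaps over 1.0 kcal/mol; the free energies are for 298.15 K, each molecule taken as an ideal gas at 1 atm. In electronic energy one finds a barrier of 47.8 kcal/mol for the 4-bromophenyl member and of 52.1 kcal/mol for the tert-butyl member: the 4-bromophenyl member has the lower one, by 4.3 kcal/mol. In free energy the barrier is 48.4 kcal/mol for the 4-bromophenyl member and 52.7 kcal/mol for the tert-butyl member; the gap is 4.3 kcal/mol, and the lower barrier is the 4-bromophenyl member's. With the change of the kind of energy the 4-bromophenyl member's barrier moves by +0.6 kcal/mol and the tert-butyl member's by +0.6 kcal/mol; the gap, the tert-butyl member's barrier less the 4-bromophenyl member's, stays at +4.3 kcal/mol: no move, to the tenth. Among 245 counted pairs that 186 reactions of the class form, the sizes of the moves have these medians: 0.4 kcal/mol for a barrier, 0.3 kcal/mol for a gap; for eight of ten gaps the move is 0.6 kcal/mol or less; counted over the 158 pairs whose gap is called in electronic energy: the same order in free energy in 145, the other order in none, too close to call in 13; this pair is among those counted. As for a further pair of this class, the gap in electronic energy carries over to free energy as it is, within 0.6 kcal/mol in eight cases of ten; a barrier by itself moves by 0.4 kcal/mol in the median, more than a gap (0.3 kcal/mol) but less than twice as far; the 0.6 kcal/mol comes from the spread of the gaps' moves and holds nothing of the error of the harmonic treatment. Here the gap moves by 0.0 kcal/mol and so lies within the 0.6 kcal/mol that eight of ten keep; the 4-bromophenyl member has the lower barrier in electronic energy and in free energy alike: the order holds.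

How often such an estimate holds was counted on some computed cases of the class; for further cases it may hold less often.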